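Both reactions share one partner, the imine `C/C=N/C`, and one set of bond changes. The difluoromethyl case is drawn in full as `FC(F)[CH2:1][OH:3].C/[CH:9]=[N:7]/C>>FC(F)[CH:1]=[O:3].C[CH2:9][NH:7]C`. Read from left to right, H1 moves from C1 to C9 and H3 moves from O3 to N7, all in the same step. Two bonds form, H1-C9 and H3-N7, and two break, H1-C1 and O3-H3. C1-O3 rises to a double bond and C9-N7 drops to a single bond. The alcohol ends as an aldehyde and the imine as a secondary amine, in both reactions.

The group on C1 is what differs: `[OH:3][CH2:1]C(F)F` carries a difluoromethyl group there and `[OH:3][CH2:1]c1cc(F)cc(F)c1` a 3,5-difluorophenyl group. Each group is bonded directly to C1, an atom that gives up H1 and keeps O3. In neither group does a fluorine atom sit on a reacting atom. Two questions are open. Does the exchange of groups touch the barrier, and in which direction? And which of the forming and breaking bonds differ at the transition state, the pair that carries H1 or the pair that carries H3?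

Barriers are counted from the separated molecules; unless something else is named they are given in electronic energy, in the gas phase, at ωB97M-V/def2-TZVP//B3LYP-D3(BJ)/def2-SVP. For this one exchange of groups, from the difluoromethyl member to the 3,5-difluorophenyl member the barrier in electronic energy above the separated molecules at ωB97M-V/def2-TZVP//B3LYP-D3(BJ)/def2-SVP in the gas phase goes down by 1.9 kcal/mol, from 28.2 kcal/mol to 26.3 kcal/mol. Beside that comparison stands a second one: the barrier in electronic energy above the separated molecules at B3LYP-D3(BJ)/def2-SVP in the gas phase for the difluoromethyl member, 17.1 kcal/mol, is higher than that for the 3,5-difluorophenyl member, 16.0 kcal/mol.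

Now the transition states. By bond order is meant the Wiberg bond order in the IAO basis, at B3LYP-D3(BJ)/def2-SVP. The group stands on C1. The pair to look at next is the one that carries H1, namely H1-C1 and H1-C9. The optimised structures have H1-C9 at 1.55 Å and H3-N7 at 1.09 Å and H1-C1 at 1.26 Å and O3-H3 at 1.52 Å at the transition state of the difluoromethyl member, and H1-C9 at 1.56 Å and H3-N7 at 1.13 Å and H1-C1 at 1.26 Å and O3-H3 at 1.41 Å at the transition state of the 3,5-difluorophenyl member. The two members are about the same in the H1-C9 distance, the H1-C1 distance, the mean share of their change in bond order that the four forming and breaking bonds have made and the synchronicity, all at the transition state. How do the two bonds to H1 stand against each other within each member? H1-C1 and H1-C9 are about equally far along at the transition state of the difluoromethyl member, and at the transition state of the 3,5-difluorophenyl member, H1-C1 and H1-C9 are about equally far along.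

Then comes the pair that carries H3, where O3-H3 breaks and H3-N7 forms. How does O3-H3 stand against H1-C1 in each member? At the transition state of the difluoromethyl member, H1-C1 is less advanced than O3-H3, and at the transition state of the 3,5-difluorophenyl member, H1-C1 is less advanced than O3-H3. And against H3-N7? O3-H3 and H3-N7 are about equally far along at the transition state of the difluoromethyl member, and O3-H3 and H3-N7 are about equally far along at the transition state of the 3,5-difluorophenyl member. Set side by side across the two members, O3-H3 at the transition state of the difluoromethyl member, 1.52 Å, is longer than that bond at the transition state of the 3,5-difluorophenyl member, 1.41 Å, and H3-N7 at the transition state of the 3,5-difluorophenyl member, 1.13 Å, is longer than that bond at the transition state of the difluoromethyl member, 1.09 Å.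

Where on the path does the saddle point lie? The transition state is central in both members. And where does the step end? The reaction energy in electronic energy between the separate, relaxed molecules of the two sides at ωB97M-V/def2-TZVP//B3LYP-D3(BJ)/def2-SVP in the gas phase for the 3,5-difluorophenyl member, -4.7 kcal/mol, is lower than that for the difluoromethyl member, 5.1 kcal/mol.

Does the O3-H3 distance go with the barrier in this pair?

In this pair the lower barrier in electronic energy above the separated molecules at ωB97M-V/def2-TZVP//B3LYP-D3(BJ)/def2-SVP in the gas phase goes with the shorter O3-H3 distance at the transition state.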